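`Clc1cc[c:5]([N:6]([CH2:2]c2ccco2)[C:3](=[O:1])[c:4]2c(Cl)cc(Cl)c[cH:7]2)cc1`

The part that moves is the bond C3-N6, which joins the carbonyl carbon to the nitrogen of this tertiary amide: `Clc1cc[c:5]([N:6]([CH2:2]c2ccco2)[C:3](=[O:1])[c:4]2c(Cl)cc(Cl)c[cH:7]2)cc1`. The motion is a rotation about the carbon-nitrogen bond of an N-aryl amide. Three groups sit on N6: the carbonyl carbon C3, the methylene carbon C2, which leads to a furan ring, and C5, a carbon of a benzene ring that carries a chlorine para to the nitrogen. C3 carries O1 and C4, and C4 belongs to a second benzene ring. That ring has a chlorine on one ortho carbon and another at the para position, while its other ortho carbon, C7, bears hydrogen. Each end of the moving bond therefore holds two different groups, and both benzene rings stand directly beside it. Geometries and energies come from OrbMol v2, a neural network potential. The drawing fixes the connections and leaves the shape open. Which nitrogen substituent lies on the side of O1 at each end? Does C3-N6 stretch at the saddle point, and how does the carbonyl bond respond? Does N6 keep its three bonds in one plane, or does it fold into a pyramid? Do the aryl rings stand still while the amide turns? How much energy does the passage cost, and where does the end lie relative to the start? The sides of the amide come first. C2 and C5 trade places: C2 is on the side of O1 before the turn, C5 after the turn. Before the turn the dihedral angle O1-C3-N6-C2 is about 0°, at the saddle point 88°, after the turn about 175°. The torsion O1-C3-N6-C5 moves from about -170° through -89° at the saddle point to about 0°. The bonds at the carbonyl carbon come next. Before the turn C3-N6 is 1.37 Å, at the saddle point 1.43 Å, after the turn 1.36 Å. C3-O1 reads 1.20 Å at the saddle point, against 1.22 Å before the turn and 1.21 Å after the turn. At the saddle point C3-C4 comes to 1.50 Å; it is 1.50 Å before the turn and 1.51 Å after the turn. The potential was trained to reproduce ωB97M-V/def2-TZVPD results. Attention now passes to the nitrogen. Before the turn the total of the bond angles around N6 is 360°, at the saddle point about 360°, after the turn 360°. A second saddle point, with the pyramid at nitrogen inverted, was not sought. The aryl ring on C3 takes part as well. The departure from flat about C3-C4 is about 70° before the turn, about 0° at the saddle point and about 70° after the turn. A turn about C3-C4 comes with the motion. The ring on N6 joins in too: a turn about N6-C5 comes with the motion. The energies end the account. Numbers mean electronic energy, gas phase, with barriers from the starting form, save where noted. The passage requires a climb of 17.9 kcal/mol in electronic energy to the saddle point and carries a free energy barrier of 18.3 kcal/mol at 298 K (low modes after Grimme). Only one starting conformer was followed. The return from the end form meets a barrier of 15.7 kcal/mol in electronic energy for the way back. The end lies 2.2 kcal/mol above the start in electronic energy. The free energy of the step at 298 K comes to 1.5 kcal/mol.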